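The case discussed here opens at the reactant end of the path, where no bond yet joins the two partners on the left of the arrow: `O=C1CC/[N+:2](=[CH:8]/C2CC2)[N-:5]1.C[N:1]=[CH2:3]>>C[N:1]1[C@@H:8](C2CC2)[N:2]2CCC(=O)[N:5]2[CH2:3]1`. The step drawn here, read from left to right, is a 1,3-dipolar cycloaddition of an azomethine imine to an imine. The azomethine imine is built on a five-membered ring that carries a carbonyl group. Two neighbouring nitrogens belong to that ring, and its remaining atoms are the carbonyl carbon and two methylene carbons. N2 bears the formal positive charge and a double bond to C8, and N5 bears the formal negative charge and a single bond to the carbonyl carbon. C8 carries one hydrogen and the cyclopropyl group. In the imine partner, N1 bears a methyl group and a double bond to the methylene carbon C3.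

Reading across the arrow, two bonds form: C8-N1 and N5-C3. C8-N2 drops to a single bond, and N1-C3 drops to a single bond. The drawn product holds two five-membered rings that share one bond. In it, C8 keeps the cyclopropyl group and N1 keeps its methyl group. N2 and N5 stay bonded to each other, and C3 now links N5 to N1. The transition state on this path is exo.

What stays open cannot be read from the drawing: where the transition state lies on the path, how high it stands, and what energy separates the two ends. On energies, unless something else is named, barriers are counted from the complex of the two partners and given in electronic energy, in the gas phase, at B3LYP-D3(BJ)/def2-SVP. Bond orders are Wiberg bond orders in the IAO basis.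

The atoms to watch are C8, N1, N5 and C3: 4% of the way along the stretch of the path in which the bonds change, the electronic energy at B3LYP-D3(BJ)/def2-SVP in the gas phase lies 7.9 kcal/mol above the complex of the two partners; C8-N1 measures 2.70 Å (bond order 0.05), N5-C3 measures 2.57 Å (0.07).

Where does the transition state lie on this stretch? The transition state is reached at 55% of the stretch of the path in which the bonds change. How high does it stand? The calculation finds a 21.4 kcal/mol barrier at B3LYP-D3(BJ)/def2-SVP in the gas phase, in electronic energy, above the complex of the two partners. Beside it stands a 22.0 kcal/mol barrier at ωB97M-V/def2-TZVP//B3LYP-D3(BJ)/def2-SVP in the gas phase, in electronic energy, above the complex of the two partners. How far have the two forming bonds come at that saddle point? At the transition state the two forming bonds stand, on average, at 43% of their change in bond order; under 40% counts as early and over 60% as late, so it is central; the per cent of the stretch measures something else, the place on the way. The path runs in one stage.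

C8, N1, N5 and C3 are again the atoms to look at: 75% of the way along the stretch of the path in which the bonds change, the electronic energy at B3LYP-D3(BJ)/def2-SVP in the gas phase lies 12.5 kcal/mol above the complex of the two partners; C8-N1 measures 1.76 Å (bond order 0.75), N5-C3 measures 1.83 Å (0.69). The path goes on beyond the point at 75% of that stretch: the energy there is still 32.9 kcal/mol above the minimum at the product end of the path. The step has a reaction energy of -20.4 kcal/mol at B3LYP-D3(BJ)/def2-SVP in the gas phase, in electronic energy, between the minima at the two ends of the path.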